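Bonds to make and break in `COC[C@@H:4]1[CH:9]=[C:7](OC)[C:2]1=O>>COC/[CH:4]=[CH:9]/[C:7](OC)=[C:2]=O`: C2-C4 breaks, C9-C4 rises to a double bond, C2-C7 rises to a double bond, and C7-C9 drops to a single bond. The step drawn here, read from left to right, is an electrocyclic ring opening of a cyclobutenone to a vinylketene.

Note to self, left side first: a four-membered all-carbon ring with a carbonyl group in it. The carbonyl carbon is C2, bonded to its oxygen, to C4 and to C7. C7 and C9 are the two alkene carbons of the ring; C7 carries a methoxy group and C9 a hydrogen. C4 is the saturated ring carbon, with a hydrogen and a methoxymethyl group on it, and it is drawn as a stereocentre.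

Right side: an open chain, with the ring gone. Every bonded pair of heavy atoms in the chain was already bonded on the left, and C2-C4 is the one connection lost. Reading along the chain: methoxymethyl group, C4, C9, C7, C2, oxygen. C2 is now the chain end, double-bonded to its oxygen as well as to C7, and that is the ketene unit. C4 has stopped being a stereocentre. The alkene C9-C4 is drawn trans, with the methoxymethyl group on C4 opposite C7 on C9.

Both levels are run on one set of geometries, from B3LYP-D3(BJ)/def2-SVP; all energies are electronic energies in the gas phase; each reaction energy is taken between the reactant and the product, each at its lowest located minimum. The reaction energy of this step is 10.3 kcal/mol at M06-2X/def2-TZVP, 13.2 kcal/mol at ωB97M-V/def2-TZVP; that is a shift of +2.9 kcal/mol. Among the 919 steps counted for this class, the median shift is +2.5 kcal/mol, with eight of ten between +2.0 kcal/mol and +3.1 kcal/mol; among those counted, this step lies inside that span. As to a further step of the class, the class's rule gives its reaction energy at ωB97M-V/def2-TZVP as the one at M06-2X/def2-TZVP plus 2.5 kcal/mol; the margin is 0.6 kcal/mol, as far as that span reaches from the median; the margin is on the shift between the two levels alone, not on how accurate either level is. For this step the rule yields 10.3 kcal/mol plus 2.5 kcal/mol, that is 12.8 kcal/mol; the value computed at ωB97M-V/def2-TZVP is 13.2 kcal/mol; 0.4 kcal/mol apart, inside the margin.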